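`COC(=O)O[C:4]1=[CH:8][C@H:2](c2ccccc2)[N:5]=[N:1][CH2:6]1>>COC(=O)O[C:4](/[CH:8]=[CH:2]/c1ccccc1)=[CH2:6].[N:5]#[N:1]`

`Cl[C:4]1=[CH:8][C@@H:2](c2ccccc2)[N:5]=[N:1][CH2:6]1>>Cl[C:4](/[CH:8]=[CH:2]/c1ccccc1)=[CH2:6].[N:5]#[N:1]`

Read from left to right, both reactions drawn here are of one class: each is a retro-Diels-Alder loss of dinitrogen from a 3,6-dihydropyridazine to a diene.

Same in both: the ring has six atoms, running C4, C8, C2, N5, N1, C6 and back to C4. It holds one carbon-carbon double bond, between C8 and C4, and one nitrogen-nitrogen double bond, between N1 and N5. C2 carries a hydrogen and a phenyl ring, C8 carries one hydrogen, and C6 is a methylene carbon.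

For the methoxycarbonyloxy member and the chloro member alike, C2-N5 breaks and C6-N1 breaks, so the ring opens on both sides of the nitrogen pair. The other changes are changes of order between atoms already joined: C2-C8 rises to a double bond, C4-C6 rises to a double bond, C8-C4 drops to a single bond, and N1-N5 rises to a triple bond.

The one group that differs sits on C4. The methoxycarbonyloxy member has a methoxycarbonyloxy group joined to C4 through oxygen; the chloro member has a chlorine atom there. C4 loses no bond itself. It stands next to C6, which loses N1, and two bonds away from C2, which loses N5.

Each member gives dinitrogen and an open-chain diene with the carbons in the row C6, C4, C8, C2: a methylene end at C6, the varied group on C4, and the phenyl ring on C2, with the alkene at C2 drawn trans.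

Every barrier below is an electronic energy in the gas phase; either member's barrier starts from the reactant at its lowest located minimum; the geometries come from B3LYP-D3(BJ)/def2-SVP for both levels; no lower barrier is named where the two lie within 1.0 kcal/mol.

At B3LYP-D3(BJ)/def2-SVP, the methoxycarbonyloxy member has a barrier of 8.6 kcal/mol and the chloro member one of 7.1 kcal/mol, a gap of 1.5 kcal/mol with the chloro member as the lower.

The barriers at ωB97M-V/def2-TZVP are 11.7 kcal/mol for the methoxycarbonyloxy member and 10.2 kcal/mol for the chloro member, a gap of 1.5 kcal/mol with the chloro member as the lower.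

The methoxycarbonyloxy member's barrier moves by +3.1 kcal/mol from B3LYP-D3(BJ)/def2-SVP to ωB97M-V/def2-TZVP, the chloro member's by +3.1 kcal/mol: taken as the chloro member's barrier less the methoxycarbonyloxy member's, the gap is -1.5 kcal/mol before the change and after, no move to the tenth.

Over 315 counted pairs, made of 253 reactions of this class, a gap moves by 0.4 kcal/mol in the median where a barrier moves by 3.4 kcal/mol (sizes alone), and by 0.8 kcal/mol or less in eight pairs of ten; counted over the 144 pairs whose gap is called at B3LYP-D3(BJ)/def2-SVP: the same order at ωB97M-V/def2-TZVP in 120, the other order in none, too close to call in 24; the count holds this pair too.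

For a further pair of this class, the gap at B3LYP-D3(BJ)/def2-SVP carries over to ωB97M-V/def2-TZVP as it is, within 0.8 kcal/mol in eight cases of ten; a barrier by itself moves by 3.4 kcal/mol in the median, at least twice as far as a gap (0.4 kcal/mol); these numbers leave aside how near either level comes to the truth.

Here the gap moves by 0.0 kcal/mol and so lies within the 0.8 kcal/mol that eight of ten keep; the chloro member has the lower barrier at B3LYP-D3(BJ)/def2-SVP and at ωB97M-V/def2-TZVP alike: the order holds.

How often such an estimate holds was counted on some computed cases of the class; for further cases it may hold less often.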